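What sits on the reacting atoms, before any energy is known? The nitro member, as drawn, lets us look: `O=[N+]([O-])/[CH:5]=[CH:1]/[CH:7]=[CH2:4].CC[C:2](C=O)=[CH2:8]>>CC[C@@:2]1(C=O)[CH2:4][CH:7]=[CH:1][C@H:5]([N+](=O)[O-])[CH2:8]1`. The diene `[CH2:4]=[CH:7]/[CH:1]=[CH:5]/[N+](=O)[O-]` meets the alkene `[CH2:8]=[C:2](C=O)CC`. Two bonds form, C4-C2 and C5-C8, and the reacting atoms form a ring of six atoms at the transition state. C4 and C8 are bare methylene ends. C2 bears a formyl group and an ethyl group, and this alkene is the same in all four members. C5 bears the group that varies. That carbon takes up a new bond to C8, and the variation therefore sits directly on a reacting atom.

The other three dienes are `[CH2:4]=[CH:7]/[CH:1]=[CH:5]/F`, `[CH2:4]=[CH:7]/[CH:1]=[CH:5]/Cl` and `[CH2:4]=[CH:7]/[CH:1]=[CH:5]/Br`. In these a single halogen atom is bonded to C5: fluorine, chlorine or bromine. In the nitro member, C5 is bonded to a nitrogen atom that carries two oxygens. The members thus fall into two groups as drawn.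

What might be guessed from the drawings alone? The forecaster assumed that electrons would flow from the diene towards the aldehyde-bearing alkene. The forecaster reasoned that each halogen would push electron density into the diene. It thought that fluorine would cancel part of that push by its strong inductive pull. It argued that polarizable atoms would interact more favourably with the approaching alkene. Bromine should gain the most and give the lowest barrier. Chlorine was expected just above it, with fluorine a little higher still. The forecaster judged that the nitro group would drain the diene of electron density and would stand highest by a clear margin.

What does a test of this need? First, a common scale: unless the sentence names something else, read every energy as electronic energy at ωB97M-V/def2-TZVP on geometries from B3LYP-D3(BJ)/def2-SVP in the gas phase and every barrier as measured from the separated molecules. The blind forecast that the barriers would rise in the order the bromo member, the chloro member, the fluoro member and the nitro member stays open: the calculation does not settle it: in rising order of the barrier in electronic energy above the separated molecules at ωB97M-V/def2-TZVP//B3LYP-D3(BJ)/def2-SVP in the gas phase: the nitro member, 19.1 kcal/mol, and the fluoro member, 19.4 kcal/mol, and the bromo member, 19.8 kcal/mol, and the chloro member, 19.9 kcal/mol, about the same. How wide is the spread? The calculation finds a range of 0.8 kcal/mol between the lowest and the highest value of the barrier in electronic energy above the separated molecules at ωB97M-V/def2-TZVP//B3LYP-D3(BJ)/def2-SVP in the gas phase in the series.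

Does anything else vary from member to member? Take the reaction energy. Ring closure comes with a reaction energy of -43.6 kcal/mol in electronic energy between the separate, relaxed molecules of the two sides at ωB97M-V/def2-TZVP//B3LYP-D3(BJ)/def2-SVP in the gas phase for the nitro member. The next case has a reaction energy of -43.8 kcal/mol in electronic energy between the separate, relaxed molecules of the two sides at ωB97M-V/def2-TZVP//B3LYP-D3(BJ)/def2-SVP in the gas phase for the fluoro member. Then stands a reaction energy of -43.9 kcal/mol in electronic energy between the separate, relaxed molecules of the two sides at ωB97M-V/def2-TZVP//B3LYP-D3(BJ)/def2-SVP in the gas phase for the chloro member. The remaining case shows a reaction energy of -44.8 kcal/mol in electronic energy between the separate, relaxed molecules of the two sides at ωB97M-V/def2-TZVP//B3LYP-D3(BJ)/def2-SVP in the gas phase for the bromo member.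

The geometry has to be asked about as well. How long are the forming bonds at the saddle point? In rising order of the length of C4-C2 at the transition state: the bromo member, 2.48 Å, and the chloro member, 2.48 Å, and the nitro member, 2.48 Å, about the same; the fluoro member, 2.53 Å. The other forming bond shows C5-C8 measuring 2.07 Å at the transition state of the fluoro member and C5-C8 measuring 2.09 Å at the transition state of the nitro member. Its remaining values are C5-C8 measuring 2.09 Å at the transition state of the chloro member and C5-C8 measuring 2.10 Å at the transition state of the bromo member.

A distance alone leaves open how far each bond has come. Bond orders are Wiberg bond orders in the IAO basis, at B3LYP-D3(BJ)/def2-SVP. Start with nitrogen on C5: C4-C2 has covered 25% of the way to its product bond order at the transition state of the nitro member, and C5-C8 has covered 43% of the way to its product bond order. With fluorine there, C4-C2 has covered 23% of the way to its product bond order at the transition state of the fluoro member, and C5-C8 has covered 44% of the way to its product bond order. With chlorine, C4-C2 has covered 24% of the way to its product bond order at the transition state of the chloro member, and C5-C8 has covered 44% of the way to its product bond order. With bromine, C4-C2 has covered 24% of the way to its product bond order at the transition state of the bromo member, and C5-C8 has covered 44% of the way to its product bond order.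

One question remains: where on the path does the saddle point stand? The transition state is early in all four members.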